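The reaction `O=[C:2]1[CH2:8][CH:5]=[C:3]1C(F)F>>O=[C:2]=[C:3](C(F)F)[CH:5]=[CH2:8]` starts from a cyclobutenone. Its ring holds four carbon atoms and no other atom. C2 is the carbonyl carbon, and its oxygen stays on it throughout. C3, next to C2, carries the difluoromethyl group and shares the ring double bond with C5. C5 bears one hydrogen, and C8, the methylene carbon, closes the ring between C5 and C2. The carbonyl group therefore has the difluoromethyl-bearing alkene carbon on one side and the methylene group on the other. Which ring bond opens? Three ring bonds are drawn single: C2-C3, C2-C8 and C5-C8. In the product C2 and C8 are no longer bonded to each other, so C2-C8 breaks. One bond breaks in this step and none forms. The rest is bookkeeping at each carbon. C2 gives up its bond to C8 and keeps four bonds by taking a second bond to C3, so C2-C3 rises to a double bond. C2 then carries two double bonds, one to oxygen and one to C3, the arrangement of a ketene. C8 gives up the same bond and turns to its other neighbour, so C5-C8 rises to a double bond, and the methylene group becomes the end of a vinyl group. C3 and C5 each now hold a new double bond to an outer neighbour, and each carbon has room for four bonds, so C3-C5 drops to a single bond. The carbons of the former ring now form an open chain running C8, C5, C3, C2, with the oxygen at its end. The difluoromethyl group stands on C3 on both sides of the arrow, and none of its bonds changes. How high is the barrier to this ring opening?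

Each number in a solvent rests on single points at the gas-phase geometries, in electronic energy at B3LYP-D3(BJ)/def2-SVP, and is set against the gas phase; the barrier is counted from the minimum at the reactant end of the path; up to 0.5 kcal/mol counts as about the same. In the calculation the ring opening has a barrier of 25.2 kcal/mol in the gas phase. In the conductor-like model acetonitrile raises the barrier by 1.6 kcal/mol and toluene raises it by 0.9 kcal/mol. In SMD acetonitrile raises the barrier by 2.4 kcal/mol and toluene raises it by 1.8 kcal/mol. For toluene SMD leaves the barrier 0.9 kcal/mol above the conductor-like model's, the larger of the two gaps between the models. By charge is meant the IAO charge. The labelled atoms are the carbonyl carbon C2, C3 with the difluoromethyl group, C5 and the methylene carbon C8; at them C2-C8 breaks, C2-C3 and C5-C8 rise to double bonds, and C3-C5 drops to a single bond. The labelled atoms bear 0.11 e more charge, whatever its sign, at the transition state than at the reactant end of the path. In every 100 steps computed alike whose labelled atoms bear over 0.10 e more charge, signs aside, at the transition state, acetonitrile in the conductor-like model lowers the barrier in 64, raises it in 16 and leaves it about the same in 20: this step belongs to the 16 with the higher barrier; in SMD acetonitrile raises this step's barrier.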